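`C/[CH:6]=[CH:9]/C.C[C:8](=[O:10])[O:5][OH:2]`

Notes to self: alkene plus peracid, one oxygen atom on the move. Start with what sits on the reacting atoms. C6 and C9 are the two carbons of the double bond. Each carries one methyl group and one hydrogen, and the two methyl groups are drawn on opposite sides of that bond. Swap C6 and C9 and the alkene is unchanged as drawn. The partner has a methyl group on the carbonyl carbon C8, which also holds the doubly bonded O10 and the singly bonded O5. O5 is joined to O2, and O2 carries H2, the one hydrogen on oxygen in the molecule.

The whole step as drawn: `C/[CH:6]=[CH:9]/C.C[C:8](=[O:10])[O:5][OH:2]>>C[C@@H:6]1[C@@H:9](C)[O:2]1.C[C:8]([OH:10])=[O:5]`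

Now read it atom by atom. One product is a three-membered ring of two carbons and one oxygen, with a methyl group on each carbon. That ring oxygen is O2, joined to both C6 and C9, so C6-O2 and C9-O2 are new bonds and C6-C9 drops to a single bond. O2 now has two carbons as its only neighbours, so O2-O5 breaks and O2-H2 breaks. The other product keeps C8 and its methyl group. The former H2 sits on O10 there, so H2-O10 forms and C8-O10 drops to a single bond. O5 has lost O2 as a neighbour and O5-C8 rises to a double bond. The two oxygens on C8 have traded roles: O10 was the carbonyl oxygen and now bears the hydrogen, and O5 is the new carbonyl oxygen. Tally: three bonds form, two break, three change order, all in the same step. How high is its barrier?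

Energies are electronic, at B3LYP-D3(BJ)/def2-SVP; the barrier is counted from the complex of the two partners; each number in a solvent rests on single points at the gas-phase geometries and is set against the gas phase; 0.5 kcal/mol or less counts as about the same. The calculation finds a barrier of 17.1 kcal/mol in the gas phase for this oxygen transfer. Acetonitrile lowers the barrier by 3.6 kcal/mol in the conductor-like model and lowers it by 2.4 kcal/mol in SMD. Toluene lowers the barrier by 1.9 kcal/mol in the conductor-like model and lowers it by 1.2 kcal/mol in SMD. Acetonitrile leaves the barrier 1.7 kcal/mol below where toluene leaves it, both in the conductor-like model. The charges are IAO charges. The named atoms are C6 and C9 of the double bond, the three oxygens O2, O5 and O10, the carbonyl carbon C8 and the hydrogen H2; at them C6-O2, C9-O2 and H2-O10 form, O2-H2 and O2-O5 break, C6-C9 and C8-O10 drop to single bonds, and O5-C8 rises to a double bond. The named atoms bear about as much charge, whatever its sign, at the transition state as at the reactant end of the path. Of every 100 steps computed alike whose named atoms bear about as much charge, signs aside, at the transition state, acetonitrile in the conductor-like model lowers the barrier in 48, leaves it about the same in 35 and raises it in 17: this step is one of the 48 with the lower barrier; in SMD acetonitrile lowers this step's barrier.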